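The forecaster saw the drawn structures, the bonds that change, the level, the medium and what was asked. It saw no energy, no length and no charge from the calculation.

The reaction as drawn is `C/[CH:6]=[CH:4]/[CH:7]=[CH:2]/Cl.Clc1cccc(C[CH:9]=[O:8])c1>>C[C@H:6]1[CH:4]=[CH:7][C@@H:2](Cl)[O:8][C@@H:9]1Cc1cccc(Cl)c1`. As drawn, from left to right, this step is a hetero-Diels-Alder reaction of a diene with a heterodienophile. Partner A is `C/[CH:6]=[CH:4]/[CH:7]=[CH:2]/Cl`, which bears C2, C4, C6 and C7, and partner B is `[O:8]=[CH:9]Cc1cccc(Cl)c1`, which bears O8 and C9.

Read the drawing the way you would read any route scheme. Partner A is an open chain with two carbon-carbon double bonds, C6-C4 and C7-C2, joined through C4-C7. A methyl group sits on C6 and a chlorine sits on C2. Partner B carries its carbonyl as C9-O8, and C9 holds a methylene group tied to a benzene ring with a chlorine on it. Two bonds form, C6-C9 and C2-O8, and they close the new ring. C6-C4, C7-C2 and C9-O8 each drop to a single bond, and C4-C7 rises to a double bond. The product is a six-membered ring holding one oxygen, with the chlorine-bearing C2 bonded to O8 and the methyl-bearing C6 bonded to C9. The path in question runs through the exo transition state, in which the reacting atoms form a ring of six atoms.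

The forecaster reasoned that the chlorine on C2 would push lone-pair density into the diene. That should make C6 at the far end the nucleophilic terminus, and the methyl there should add a little more, though the forecaster was probably mistaken about the methyl, which tends to push density towards the other end, C2. C9 was thought to be the electrophilic site of partner B. The forecaster concluded that C6-C9 should be the leading bond. It expected this contact to be the shorter of the two. It reasoned that oxygen would be a poor partner for the chlorine-bearing carbon, so C2-O8 should stay noticeably longer. The forecaster argued that an aldehyde with no Lewis acid and a weakly polarised diene should face a real electronic barrier. It expected the loss of translational and rotational freedom to add an entropic cost on top. It judged that with one bond moderately advanced and the other still long the transition state should be central on the path.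

The calculation locates a saddle point with a single imaginary frequency of 543i cm-1. Start with the carbon end of the new ring. The optimised structure has C6-C9 at 2.04 Å at the transition state. The forecast of 2.08 Å for C6-C9 proved 0.04 Å too long, which counts as a hit. The oxygen end is the other bond to look at, and there the computed geometry shows C2-O8 at 2.01 Å. The forecast of 2.32 Å for C2-O8 proved 0.31 Å too long. Set beside these, the path ends with C6-C9 at 1.53 Å at the product end of the path and C2-O8 at 1.37 Å.

A word on the yardstick comes here: the bond orders are of Wiberg's kind, in the IAO basis and the charges are IAO charges, at B3LYP-D3(BJ)/def2-SVP. The saddle point carries a C6-C9 bond order of 0.48 at the transition state and a C2-O8 bond order of 0.36. Along the diene chain it has a C4-C7 bond order of 1.46, a C6-C4 bond order of 1.36 and a C7-C2 bond order of 1.39, and the carbonyl stands at a C9-O8 bond order of 1.41. C6-C9 has made 49% of its change in bond order, and C2-O8 has made 34% of its change in bond order. C6-C9 makes up 62% of the stretching of the two forming bonds in the imaginary mode, and C2-O8 makes up 38% of the stretching of the two forming bonds in the imaginary mode. On average the two forming bonds stand at 42% of their change in bond order at the transition state, with a synchronicity of 0.81 at the transition state. The blind forecast that the transition state would be central holds: the saddle point is central.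

On charge, partner A has given up 0.22 e of charge at the transition state, and partner B has taken up 0.22 e of charge at the transition state. The oxygen of partner B shows O8 with a charge of -0.37 e at the reactant end of the path and then O8 with a charge of -0.45 e at the transition state. The chlorine-bearing carbon of partner A shows C2 with a charge of -0.15 e at the reactant end of the path and then C2 with a charge of 0.00 e at the transition state. For the frontier orbitals, the gap from the HOMO of partner A to the LUMO of partner B at B3LYP-D3(BJ)/def2-SVP, 5.2 eV, is smaller than the gap from the HOMO of partner B to the LUMO of partner A at B3LYP-D3(BJ)/def2-SVP, 5.7 eV.

Now the energies. Unless something else is named, barriers are counted from the separated molecules and given in free energy (low modes after Grimme, 1 M), in the gas phase, at ωB97M-V/def2-TZVP//B3LYP-D3(BJ)/def2-SVP. The bill for bending the two partners into shape is the place to begin. The 28.1 kcal/mol of electronic energy to distort partner A, the 16.5 kcal/mol of electronic energy to distort partner B and the electronic interaction energy of -26.6 kcal/mol between them add up to the barrier of 18.0 kcal/mol in electronic energy above the separated molecules at B3LYP-D3(BJ)/def2-SVP in the gas phase. Of the two distortions, the electronic distortion energy of partner B at B3LYP-D3(BJ)/def2-SVP in the gas phase, 16.5 kcal/mol, is smaller than that of partner A, 28.1 kcal/mol.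

The medium comes in here, still in electronic energy. The barrier, counted from the separated molecules, rises by 2.2 kcal/mol on the way from the gas phase into the SMD (solvation model based on density) continuum model of toluene, at B3LYP-D3(BJ)/def2-SVP, in electronic energy. The barrier, counted from the separated molecules, rises by 2.5 kcal/mol on the way from the gas phase into the SMD (solvation model based on density) continuum model of acetonitrile, at B3LYP-D3(BJ)/def2-SVP, in electronic energy.

Over the whole step the calculation has a reaction energy of -13.0 kcal/mol at ωB97M-V/def2-TZVP//B3LYP-D3(BJ)/def2-SVP in the gas phase, in free energy (low modes after Grimme, 1 M), between the separate, relaxed molecules of the two sides. Last comes the climb in free energy. With the saddle point and the minima on both sides kept as optimised at B3LYP-D3(BJ)/def2-SVP, the barrier in free energy (low modes after Grimme, 1 M) above the separated molecules in the gas phase comes to 33.5 kcal/mol at B3LYP-D3(BJ)/def2-SVP, 38.4 kcal/mol at B3LYP-D3(BJ)/def2-TZVP, 40.3 kcal/mol at M06-2X/def2-TZVP, 39.3 kcal/mol at ωB97X-D/6-311+G(d,p) and 39.6 kcal/mol at ωB97M-V/def2-TZVP. The blind forecast of 34.0 kcal/mol for the barrier in free energy (low modes after Grimme, 1 M) above the separated molecules at ωB97M-V/def2-TZVP//B3LYP-D3(BJ)/def2-SVP in the gas phase proved 5.6 kcal/mol too low.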